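`CCOC(=O)[CH2:9][C:7](=O)[CH:3]=[N+:1]=[N-:2]>>CCOC(=O)[CH2:9][CH:3]=[C:7]=O.[N:1]#[N:2]`

`Cl[CH2:9][C:7]([CH:3]=[N+:1]=[N-:2])=[O:6]>>[N:2]#[N:1].Cl[CH2:9][CH:3]=[C:7]=[O:6]`

Taken from left to right as drawn, the one reaction is a Wolff rearrangement and so is the other.

The single change between the two structures is the group on C9: an ethoxycarbonyl group, attached through its carbonyl carbon, in the ethoxycarbonyl member, and a chlorine atom in the chloro member. The left-hand side of each member is one molecule, a diazo ketone. In it, C9 is bonded to the carbonyl carbon C7, and C7 to C3, which carries the diazo unit, with N1 bonded to C3 and N2 at the end. The right-hand side is two molecules: a ketene that holds C9, C3 and C7, and dinitrogen, made up of N1 and N2. The right-hand side has the C9-C3 bond, which the left-hand side lacks. C9-C7 and C3-N1 are gone. C7-C3, drawn single on the left-hand side, rises to a double bond, and N1-N2, drawn double there, is triple on the right-hand side. The changed group sits on C9, itself an atom whose bonds change, on both sides. On the left-hand side it stands two bonds from C7, and on the right-hand side two bonds from C3.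

Right-hand side less left-hand side, taken between the separate, relaxed molecules of the two sides: that is either member's reaction energy; the four reaction energies are electronic energies, computed for the gas phase; the four numbers rest on the structures optimised at B3LYP-D3(BJ)/def2-SVP; two reaction energies within 1.0 kcal/mol of each other are too close to call; otherwise the more negative one is named as the lower.

The reaction energies at B3LYP-D3(BJ)/def2-SVP are -21.1 kcal/mol (the ethoxycarbonyl member) and -22.8 kcal/mol (the chloro member); the two differ by 1.7 kcal/mol, with the chloro member the lower.

At ωB97M-V/def2-TZVP the reaction energy of the ethoxycarbonyl member is -32.8 kcal/mol and that of the chloro member -34.3 kcal/mol; the two differ by 1.5 kcal/mol, with the chloro member the lower.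

On paper, the chloro member's reaction forwards and the ethoxycarbonyl member's backwards add up to an exchange, whose energy is the chloro member's reaction energy less the ethoxycarbonyl member's.

Between B3LYP-D3(BJ)/def2-SVP and ωB97M-V/def2-TZVP the shifts in reaction energy are -11.7 kcal/mol for the ethoxycarbonyl member, -11.5 kcal/mol for the chloro member; the difference between the two changes by 0.2 kcal/mol, from -1.7 kcal/mol to -1.5 kcal/mol.

For 135 pairs from 108 reactions of the class, 0.3 kcal/mol is the median size of a difference's change, 11.5 kcal/mol that of a reaction energy's shift; in eight pairs out of ten the change is 0.9 kcal/mol or less; ranking is possible at B3LYP-D3(BJ)/def2-SVP for 63 pairs: at ωB97M-V/def2-TZVP the ranking comes out the same in 55, opposite in none, too close to call in 8; this pair was itself counted.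

Looking ahead to the next pair of this class, take the difference at ωB97M-V/def2-TZVP to be its value at B3LYP-D3(BJ)/def2-SVP: within 0.9 kcal/mol of that value eight times out of ten; of the 63 ranked pairs the ranking survives in 55; for a single reaction energy the median shift is 11.5 kcal/mol, two times the difference's 0.3 kcal/mol or more; the accuracy of either level is not what these counts test.

This pair's own difference changes by 0.2 kcal/mol between the two settings, within the rule's 0.9 kcal/mol; the ranking is the same both times: the chloro member lies lower at B3LYP-D3(BJ)/def2-SVP and at ωB97M-V/def2-TZVP.

How often such an estimate holds was counted on some computed cases of the class; for further cases it may hold less often.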